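Groups first, straight off the drawing: `CO[c:9]1[cH:7][cH:5]c(=O)o[cH:8]1.C[C:3]#[C:6]C(F)(F)F>>CO[C:9]1=[CH:7][C@H:5]2C(=O)O[C@@H:8]1[C:3](C)=[C:6]2C(F)(F)F`. On the ring, C9 carries the methoxy group and is bonded to C7 and C8. C8 carries a hydrogen and sits next to the ring oxygen. C5 also carries a hydrogen and sits next to the carbonyl carbon. On the alkyne, C3 carries the methyl group and C6 the trifluoromethyl group. C5-C6 and C8-C3 form, so C3 and C6 end up as a bridge across the old ring. The ester link between C5 and C8 stays in place as the other bridge. In the product C7-C9 is drawn double, and so is C6-C3.

The step drawn here, read from left to right, is a Diels-Alder reaction of a 2-pyrone with an alkyne.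

The forecaster reasoned that the methoxy group on C9 should raise the highest occupied level of the diene. It reasoned that the trifluoromethyl group on C6 should lower the lowest unoccupied level of the alkyne, which should ease the barrier. Against that, an alkyne would be an intrinsically poorer dienophile than an alkene, and the pyrone would be a sluggish diene. The forecaster judged the barrier from these opposing pulls. For the reaction energy, the forecaster reasoned that trading pi bonds for new sigma bonds should release a lot of energy. It expected the lost stabilisation of the pyrone ring and the cost of the bridged product to blunt that release. The step should still run downhill.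

How high is the saddle point? First the convention: unless something else is named, an energy here is an electronic energy at ωB97M-V/def2-TZVP on geometries from B3LYP-D3(BJ)/def2-SVP in the gas phase, and a barrier is counted from the separated molecules. The calculation arrives at a barrier in electronic energy above the separated molecules at ωB97M-V/def2-TZVP//B3LYP-D3(BJ)/def2-SVP in the gas phase that comes to 20.2 kcal/mol. The blind forecast of 23.0 kcal/mol for the barrier in electronic energy above the separated molecules at ωB97M-V/def2-TZVP//B3LYP-D3(BJ)/def2-SVP in the gas phase lies 2.8 kcal/mol over the calculated value.

Now the kinds of energy, one at a time. The first stop is a barrier in electronic energy with zero-point energy above the separated molecules at ωB97M-V/def2-TZVP//B3LYP-D3(BJ)/def2-SVP in the gas phase that comes to 21.0 kcal/mol. Then comes a barrier in enthalpy above the separated molecules at ωB97M-V/def2-TZVP//B3LYP-D3(BJ)/def2-SVP in the gas phase that comes to 20.7 kcal/mol. The next stop is a barrier in free energy (harmonic, 1 atm) above the separated molecules at ωB97M-V/def2-TZVP//B3LYP-D3(BJ)/def2-SVP in the gas phase that comes to 33.7 kcal/mol. The treatment of low modes after Grimme places each vibration's entropy between that of a harmonic oscillator and that of a free rotor, the softer the vibration the closer to the rotor, while zero-point energy and enthalpy stay harmonic. With it the ladder reaches a barrier in free energy (low modes after Grimme, 1 atm) above the separated molecules at ωB97M-V/def2-TZVP//B3LYP-D3(BJ)/def2-SVP in the gas phase that comes to 34.6 kcal/mol. The standard state is the last thing to vary, and the harmonic case stands at a barrier in free energy (harmonic, 1 M) above the separated molecules at ωB97M-V/def2-TZVP//B3LYP-D3(BJ)/def2-SVP in the gas phase that comes to 31.8 kcal/mol. The Grimme case stands at a barrier in free energy (low modes after Grimme, 1 M) above the separated molecules at ωB97M-V/def2-TZVP//B3LYP-D3(BJ)/def2-SVP in the gas phase that comes to 32.7 kcal/mol.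

Every count so far started at the separated molecules. The other starting point is the complex of the two partners, and there the calculation has a barrier in electronic energy above the complex of the two partners at ωB97M-V/def2-TZVP//B3LYP-D3(BJ)/def2-SVP in the gas phase that comes to 23.1 kcal/mol. From the same start, the end of the ladder is a barrier in free energy (low modes after Grimme, 1 M) above the complex of the two partners at ωB97M-V/def2-TZVP//B3LYP-D3(BJ)/def2-SVP in the gas phase that comes to 24.9 kcal/mol. As for the gap between the two zeros, counted from the complex of the two partners the barrier in electronic energy at B3LYP-D3(BJ)/def2-SVP in the gas phase is 6.3 kcal/mol higher than counted from the separated molecules. One caution: in a basis of this size each partner borrows the other's basis functions once the two are close, which lowers the complex and the transition state by a few kcal/mol against the separated molecules (basis-set superposition).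

Now where the step leads. The step shows a reaction energy of -45.0 kcal/mol in electronic energy between the minima at the two ends of the path at ωB97M-V/def2-TZVP//B3LYP-D3(BJ)/def2-SVP in the gas phase. It also shows a reaction energy of -39.0 kcal/mol in electronic energy between the minima at the two ends of the path at B3LYP-D3(BJ)/def2-SVP in the gas phase. It carries a reaction energy of -47.8 kcal/mol in electronic energy between the separate, relaxed molecules of the two sides at ωB97M-V/def2-TZVP//B3LYP-D3(BJ)/def2-SVP in the gas phase. The blind forecast of -21.0 kcal/mol for the reaction energy in electronic energy between the separate, relaxed molecules of the two sides at ωB97M-V/def2-TZVP//B3LYP-D3(BJ)/def2-SVP in the gas phase lies 26.8 kcal/mol over the calculated value.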